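Notes to self on what "the barrier" means for the allyl shift of `[CH2:8]=[CH:6][CH2:2][O:11][c:3]1[cH:7][cH:1][cH:10][cH:4][c:9]1F`.

Start from the drawing. The reactant is a benzene ring with an allyloxy group on C3 and a fluorine on the neighbouring ring carbon C9. O11 links C3 to the methylene carbon C2, and the chain runs on through C6 to the terminal carbon C8. In the product `[CH2:2]=[CH:6][CH2:8][C@:9]1(F)[CH:4]=[CH:10][CH:1]=[CH:7][C:3]1=[O:11]` the O11-C2 bond breaks and the C9-C8 bond forms. C9 then carries fluorine, the allyl group and two ring neighbours, with no hydrogen on it. O11 ends as a ketone oxygen on C3, and the chain's double bond shifts from C6-C8 to C2-C6. The transition state has the chair shape.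

What would one say from the structures alone? The forecaster reasoned that the barrier should resemble that of the plain aryl allyl ether. It reasoned that fluorine on the attacked carbon pulls density away and should put the barrier a little above the parent. For the reaction energy, the forecaster argued that the lost ring stabilisation would be partly repaid by the new carbon-oxygen double bond and the conjugated dienone. It thought that fluorine would be somewhat happier on a saturated carbon, so it expected energy to be released.

Convention for everything below: energies are given in electronic energy at ωB97M-V/def2-TZVP//B3LYP-D3(BJ)/def2-SVP in the gas phase, unless something else is named, and a barrier is counted from the reactant at its lowest located minimum. With that convention the saddle point gives a 39.9 kcal/mol barrier in electronic energy above the reactant at its lowest located minimum at ωB97M-V/def2-TZVP//B3LYP-D3(BJ)/def2-SVP in the gas phase. The blind forecast of 34.0 kcal/mol for the barrier in electronic energy above the reactant at its lowest located minimum at ωB97M-V/def2-TZVP//B3LYP-D3(BJ)/def2-SVP in the gas phase was 5.9 kcal/mol too low.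

Now the kind of energy, one correction at a time. With zero-point energy the calculation has a 38.3 kcal/mol barrier in electronic energy with zero-point energy above the reactant at its lowest located minimum at ωB97M-V/def2-TZVP//B3LYP-D3(BJ)/def2-SVP in the gas phase. The thermal terms lead to a 37.9 kcal/mol barrier in enthalpy above the reactant at its lowest located minimum at ωB97M-V/def2-TZVP//B3LYP-D3(BJ)/def2-SVP in the gas phase. Next comes a 39.5 kcal/mol barrier in free energy (harmonic, 1 atm) above the reactant at its lowest located minimum at ωB97M-V/def2-TZVP//B3LYP-D3(BJ)/def2-SVP in the gas phase. On the size of that step, going from electronic energy to free energy (harmonic, 1 atm) at B3LYP-D3(BJ)/def2-SVP in the gas phase moves the barrier, counted from the reactant at its lowest located minimum, by 0.5 kcal/mol, which counts as about the same. Treating the low modes differently yields a 38.9 kcal/mol barrier in free energy (low modes after Grimme, 1 atm) above the reactant at its lowest located minimum at ωB97M-V/def2-TZVP//B3LYP-D3(BJ)/def2-SVP in the gas phase.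

Standard state: a free energy for a dissolved species refers to a fixed unit concentration, whereas the gas convention refers to a fixed unit pressure. For this step the other standard state comes out as a 39.5 kcal/mol barrier in free energy (harmonic, 1 M) above the reactant at its lowest located minimum at ωB97M-V/def2-TZVP//B3LYP-D3(BJ)/def2-SVP in the gas phase.

Then the starting point of the count. Following the path back from the saddle point ends in a reactant minimum of its own, and from there the climb is a 38.7 kcal/mol barrier in electronic energy above the minimum at the reactant end of the path at ωB97M-V/def2-TZVP//B3LYP-D3(BJ)/def2-SVP in the gas phase.

Finally the two ends of the step, where the computed result is a reaction energy in electronic energy between the separate, relaxed molecules of the two sides at ωB97M-V/def2-TZVP//B3LYP-D3(BJ)/def2-SVP in the gas phase that comes to 9.9 kcal/mol. As for the forecast on this quantity, the blind forecast of -8.0 kcal/mol for the reaction energy in electronic energy between the separate, relaxed molecules of the two sides at ωB97M-V/def2-TZVP//B3LYP-D3(BJ)/def2-SVP in the gas phase was 17.9 kcal/mol too low.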